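`C=C[C:6]#[N+:8][O-:5].CO[C:1]#[CH:3]>>C=C[c:6]1[n:8][o:5][c:1](OC)[cH:3]1` is the methoxy member, and `C=C[C:6]#[N+:8][O-:5].CC(C)(C)[C:1]#[CH:3]>>C=C[c:6]1[n:8][o:5][c:1](C(C)(C)C)[cH:3]1` is the tert-butyl member. As drawn, from left to right, either reaction is a 1,3-dipolar cycloaddition of a nitrile oxide to an alkyne.

What stays the same in both: the nitrile oxide, with a vinyl group on C6, a triple bond C6-N8, a formal positive charge on N8 and a formal negative charge on O5. Its partner in each member is a terminal alkyne, with the hydrogen on C3 and the substituent on C1. The bond changes are shared too. Two bonds form in the same step, C6-C3 and O5-C1: the carbon end of the nitrile oxide meets the alkyne carbon with the hydrogen, and its oxygen end meets the substituted alkyne carbon. C6-N8 and C3-C1, triple bonds on the left, end as the two double bonds of the new ring as drawn. Nothing is drawn as breaking.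

The one change is the group on C1: methoxy, joined through its oxygen, in the methoxy member, and tert-butyl, joined through its central carbon, in the tert-butyl member. That group sits directly on a reacting atom, the one that takes the new bond to O5. The products are isoxazoles, each a five-membered ring of C6, N8, O5, C1 and C3, with the vinyl group on C6 and hydrogen on C3.

No structure is optimised anew for either level: the geometries are those of B3LYP-D3(BJ)/def2-SVP; either member's barrier starts from the separated molecules; no lower barrier is named where the two lie within 1.0 kcal/mol; every barrier below is an electronic energy in the gas phase. At B3LYP/def2-SVP one finds a barrier of 13.4 kcal/mol for the methoxy member and of 15.1 kcal/mol for the tert-butyl member; the gap is 1.7 kcal/mol, and the lower barrier is the methoxy member's. The methoxy member comes to a barrier of 8.6 kcal/mol at B3LYP-D3(BJ)/def2-SVP, the tert-butyl member to one of 9.0 kcal/mol; the gap, 0.4 kcal/mol, is too close to call. Set against B3LYP/def2-SVP, B3LYP-D3(BJ)/def2-SVP moves the methoxy member's barrier by -4.8 kcal/mol and the tert-butyl member's by -6.1 kcal/mol: the gap (the tert-butyl member's barrier less the methoxy member's) goes from +1.7 kcal/mol to +0.4 kcal/mol and so moves by 1.3 kcal/mol. Among 182 counted pairs that 139 reactions of the class form, by size, the median move is 6.2 kcal/mol for a barrier and 0.5 kcal/mol for a gap, and eight gaps of ten move by 1.0 kcal/mol or less; where the gap is called at B3LYP/def2-SVP, in 102 pairs, the order holds at B3LYP-D3(BJ)/def2-SVP in 87, turns in none and is too close to call in 15; this pair is one of those counted. If a further pair of this class is in question, the estimate of the gap at B3LYP-D3(BJ)/def2-SVP is the gap at B3LYP/def2-SVP, to within 1.0 kcal/mol in eight cases of ten; the barriers themselves move at least twice as far: 6.2 kcal/mol in the median against 0.5 kcal/mol; how true either level is lies outside these numbers. Worked on this pair: a move of 1.3 kcal/mol, beyond the allowance of 1.0 kcal/mol; and the order that is called at B3LYP/def2-SVP cannot be called at B3LYP-D3(BJ)/def2-SVP.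

How often such an estimate holds was counted on some computed cases of the class; for further cases it may hold less often.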